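Start with the groups as drawn in `C[C:1](=[O:4])[N:8](C)[SiH2:3]C(F)F>>C/[C:1]([O:4][SiH2:3]C(F)F)=[N:8]\C`. Si3 carries two hydrogens and a difluoromethyl group. It is bonded to N8, which also bears a methyl group and is joined to C1, the carbonyl carbon of the acetyl group with its oxygen O4. The silyl group moves from nitrogen to oxygen: Si3-O4 forms and Si3-N8 breaks in the same step. Meanwhile C1-O4 drops to a single bond and N8-C1 rises to a double bond. The partner is `C[C:1](=[O:4])[N:8](C)[SiH2:3]C1CCCC1`, the same amide with a cyclopentyl group in place of the difluoromethyl group. The one change therefore sits directly on Si3, an atom that gains one bond and loses another.

From the structures one would expect Si3 to bridge N8 and O4 at the transition state and to take on electron density from both. The forecaster reasoned that the two fluorines would pull electron density from silicon and make Si3 a better acceptor for O4. The forecaster thought that the cyclopentyl group would act as a donor to Si3 and leave it a poorer acceptor. The forecaster judged the difluoromethyl group to be the compact one, and it expected that difference to reinforce the electronic effect. The reactant should feel these effects much less, the forecaster argued, with silicon simply four-coordinate there. The forecaster expected the difluoromethyl member to have the lower barrier, and it expected a clear gap between the two members.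

Here the level is ωB97M-V/def2-TZVP//B3LYP-D3(BJ)/def2-SVP in the gas phase, energies are told in electronic energy and a barrier is measured from the minimum at the reactant end of the path, save where something else is named. The blind forecast that the difluoromethyl member would have the lower barrier holds: the barrier in electronic energy above the minimum at the reactant end of the path at ωB97M-V/def2-TZVP//B3LYP-D3(BJ)/def2-SVP in the gas phase for the cyclopentyl member, 13.2 kcal/mol, is higher than that for the difluoromethyl member, 11.1 kcal/mol. On the size of the difference, the blind forecast of 4.0 kcal/mol for the gap by which the difluoromethyl member would lie below the other, both barriers taken in electronic energy above the minimum at the reactant end of the path at ωB97M-V/def2-TZVP//B3LYP-D3(BJ)/def2-SVP in the gas phase, came out 1.9 kcal/mol too large, which counts as a hit. With the group on Si3 changed, the barrier in electronic energy above the minimum at the reactant end of the path at ωB97M-V/def2-TZVP//B3LYP-D3(BJ)/def2-SVP in the gas phase of the difluoromethyl member lies 2.1 kcal/mol below that of the cyclopentyl member.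

Now the two transition states, beginning with the bond that Si3 holds in the drawn reactant. In the optimised structures, Si3-N8 at the transition state of the difluoromethyl member, 1.98 Å, is shorter than that bond at the transition state of the cyclopentyl member, 2.02 Å. The next thing to look at is the new bond at oxygen and the progress of the reaction as a whole. By bond order is meant the Wiberg bond order in the IAO basis, at B3LYP-D3(BJ)/def2-SVP. With that meaning in place, the two members are about the same in the Si3-O4 distance, the mean share of their change in bond order that the two forming and breaking bonds have made and the synchronicity, all at the transition state. As for the position along the path, the transition state is central in both members.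

Now the two ends of the path: the reaction energy in electronic energy between the minima at the two ends of the path at ωB97M-V/def2-TZVP//B3LYP-D3(BJ)/def2-SVP in the gas phase for the cyclopentyl member, 4.8 kcal/mol, and that for the difluoromethyl member, 5.7 kcal/mol, are about the same.

Last come the barriers from the method that built the geometries. The cyclopentyl member has a barrier of 15.4 kcal/mol in electronic energy above the minimum at the reactant end of the path at B3LYP-D3(BJ)/def2-SVP in the gas phase for the cyclopentyl member. The difluoromethyl member has a barrier of 13.3 kcal/mol in electronic energy above the minimum at the reactant end of the path at B3LYP-D3(BJ)/def2-SVP in the gas phase for the difluoromethyl member.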